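`O=C(N/N=C(\C=C\c1ccccc1[O-:9])c1cc(O)ccc1O)Nc1ccc(Br)cc1.C[CH2:7][Br:6]`

O9-C7 has to form and C7-Br6 has to break in `O=C(N/N=C(\C=C\c1ccccc1[O-:9])c1cc(O)ccc1O)Nc1ccc(Br)cc1.C[CH2:7][Br:6]>>C[CH2:7][O:9]c1ccccc1/C=C/C(=N\NC(=O)Nc1ccc(Br)cc1)c1cc(O)ccc1O.[Br-:6]`. In the substrate, O9 is an oxygen with a formal negative charge, bonded to a benzene ring that bears the alkenyl chain on the neighbouring ring carbon. In the bromoethane, C7 is the methylene carbon, bonded to Br6 and to the methyl group. In the product, O9 carries the ethyl group, and Br6 stands alone as bromide with the negative charge. The aryl bromine, the two ring hydroxyl groups and the carbonyl group appear unchanged on both sides. The step drawn here, read from left to right, is a displacement of halide from an alkyl halide by an aryloxide. How high is the saddle point between these two sides? Does one number answer that, or does the answer depend on the kind of energy quoted? For the energies, what follows is electronic energy from OrbMol v2 in the gas phase, with each barrier counted from the separated molecules, wherever nothing else is named. No DFT was run here: OrbMol v2 is a neural network potential fitted to ωB97M-V/def2-TZVPD data; only one starting conformer was followed. For the displacement at C7, the calculation gives a barrier of 14.2 kcal/mol, in electronic energy. Free energy is the next kind to place: the same saddle point stands at a barrier of 27.3 kcal/mol, in free energy (low modes after Grimme, 1 atm). Going from electronic energy to free energy (low modes after Grimme, 1 atm) raises the barrier by 13.1 kcal/mol. What does the choice of standard state do to this free energy? The standard state of a dissolved species is the reference concentration at which that species is taken to be present in the free energy. On the concentration scale, the saddle point stands at a barrier of 25.4 kcal/mol, in free energy (low modes after Grimme, 1 M). Going from electronic energy to free energy (low modes after Grimme, 1 M) raises the barrier by 11.2 kcal/mol.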